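What happens to the cycloaddition of a sulfonyl azide with a terminal alkyne when the methoxymethyl group on the alkyne's side chain is replaced by an oxazol-2-yl group?

As drawn, the methoxymethyl member is `CS(=O)(=O)[N:6]=[N+:4]=[N-:5].COCC[C:9]#[CH:8]>>COCC[c:9]1[n:5][n:4][n:6](S(C)(=O)=O)[cH:8]1`. The oxazol-2-yl member has the same azide and the alkyne `[CH:8]#[C:9]Cc1ncco1`, and its product is `CS(=O)(=O)[n:6]1[cH:8][c:9](Cc2ncco2)[n:5][n:4]1`. The azide carries its methanesulfonyl group on N6, N5 is its terminal nitrogen, and N4 stands between them. The alkyne has its hydrogen on C8, and C9 carries the side chain. Two bonds form, N6-C8 and N5-C9. The product is a triazole, a ring of five atoms. The changed group sits on neither reacting carbon: in both members it hangs on the methylene attached to C9, one atom away from that carbon.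

The forecaster reasoned that both groups would act on the alkyne only inductively. The forecaster expected the oxazole ring to withdraw a little electron density through the methylene. A sulfonyl azide was thought to prefer electron-rich alkynes, so that pull would raise the oxazole barrier slightly. The forecaster thought the ether chain would be nearly neutral. The forecaster pictured the flat oxazole ring folding back over the azide in the transition state, which would offset that pull. The forecaster expected the two effects to cancel and the two barriers to come out about the same, with the oxazol-2-yl member marginally the lower.

Energies are given in electronic energy at ωB97M-V/def2-TZVP//B3LYP-D3(BJ)/def2-SVP in the gas phase and a barrier is counted from the separated molecules, unless something else is named. On the pair of barriers, the blind forecast that the two barriers would come out about the same does not hold: the barrier in electronic energy above the separated molecules at ωB97M-V/def2-TZVP//B3LYP-D3(BJ)/def2-SVP in the gas phase for the oxazol-2-yl member, 19.4 kcal/mol, is lower than that for the methoxymethyl member, 21.1 kcal/mol. The blind forecast of 0.6 kcal/mol for the gap between the two barriers in electronic energy above the separated molecules at ωB97M-V/def2-TZVP//B3LYP-D3(BJ)/def2-SVP in the gas phase came out 1.1 kcal/mol too small. Stated member against member, the barrier in electronic energy above the separated molecules at ωB97M-V/def2-TZVP//B3LYP-D3(BJ)/def2-SVP in the gas phase of the oxazol-2-yl member lies 1.7 kcal/mol below that of the methoxymethyl member.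

The next question is what each transition state looks like. Bond orders are Wiberg bond orders in the IAO basis and charges are IAO charges, at B3LYP-D3(BJ)/def2-SVP. The transition state is early in both members. For the two new bonds, at the transition state of the methoxymethyl member, N6-C8 and N5-C9 are about equally far along, and at the transition state of the oxazol-2-yl member, N6-C8 and N5-C9 are about equally far along. The two members are about the same in the share of its change in bond order that N6-C8 has made, the share of its change in bond order that N5-C9 has made and the charge on C9, all at the transition state.

N6, the nitrogen with the sulfonyl group, is where the two members part: the charge on N6 at the transition state of the methoxymethyl member, -0.42 e, is more positive than that at the transition state of the oxazol-2-yl member, -0.46 e. The terminal azide nitrogen shows -0.13 e on N5 at the transition state of the methoxymethyl member, set beside -0.11 e on N5 at the transition state of the oxazol-2-yl member. The hydrogen-bearing alkyne carbon shows -0.19 e on C8 at the transition state of the methoxymethyl member, set beside -0.17 e on C8 at the transition state of the oxazol-2-yl member.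

At the end of the step stands the triazole, and there the reaction energy in electronic energy between the separate, relaxed molecules of the two sides at ωB97M-V/def2-TZVP//B3LYP-D3(BJ)/def2-SVP in the gas phase for the methoxymethyl member, -66.3 kcal/mol, is higher than that for the oxazol-2-yl member, -68.8 kcal/mol. A second pair of barriers closes the answer: the barrier in electronic energy above the separated molecules at B3LYP-D3(BJ)/def2-SVP in the gas phase for the methoxymethyl member, 13.8 kcal/mol, and that for the oxazol-2-yl member, 13.5 kcal/mol, are about the same.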